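Let us begin with what the forecaster has in front of it: the structures, the bonds that change, the level and the medium, and nothing at all from the calculation itself. No energy, no distance and no bond order are in view, and neither is the shape of the path. So we put the same thing on the board and read it as it stands: `CC(=O)c1ccc([C:2]2=[C:5](C)[CH2:3][N:4]=[N:1][CH2:6]2)cc1>>CC(=O)c1ccc([C:2]([C:5](C)=[CH2:3])=[CH2:6])cc1.[N:4]#[N:1]`.

The reactant holds a six-membered ring with two adjacent nitrogens joined by a double bond. Going round it by label, C2 carries the para-acetylphenyl group and C5 carries a methyl group, and these two carbons share the ring's carbon-carbon double bond. C3 and C6 are methylene carbons, and each is bonded to a nitrogen. As drawn, C3-N4 and C6-N1 break. On the right, C3-C5 and C2-C6 rise to double bonds, C5-C2 drops to a single bond, and N1-N4 leaves as the triple bond of dinitrogen.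

As drawn, from left to right, this step is a retro-Diels-Alder loss of dinitrogen from a 3,6-dihydropyridazine to a diene.

Now let us follow the forecaster's thinking from those drawings. The forecaster reasoned that dinitrogen is an exceptionally stable molecule to lose and that the diene gains conjugation. It concluded that the step should release a great deal of energy, so the transition state should be early. Both breaking bonds should then be stretched only moderately beyond their normal length. The forecaster reasoned that the aryl group on C2 could delocalize charge better than the methyl group on C5, so C6-N1 should come out slightly longer than C3-N4, but the premise is mistaken here: breaking C6-N1 leaves the aryl group on the middle carbon of an allyl unit, where it cannot delocalize the charge. The forecaster judged that this ring should give up its nitrogen readily, and that the barrier should stay below those of all-carbon rings.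

With that on the board, we turn to the calculation. Unless something else is named, an energy here is an electronic energy at ωB97M-V/def2-TZVP on geometries from B3LYP-D3(BJ)/def2-SVP in the gas phase, and a barrier is counted from the minimum at the reactant end of the path. Let us take the two ends of the step, where we have a reaction energy in electronic energy between the minima at the two ends of the path at ωB97M-V/def2-TZVP//B3LYP-D3(BJ)/def2-SVP in the gas phase that comes to -35.5 kcal/mol. What lies between those two ends? The path runs in one stage. For the climb to the top we have a barrier in electronic energy above the minimum at the reactant end of the path at ωB97M-V/def2-TZVP//B3LYP-D3(BJ)/def2-SVP in the gas phase that comes to 14.6 kcal/mol. The blind forecast of 30.0 kcal/mol for the barrier in electronic energy above the minimum at the reactant end of the path at ωB97M-V/def2-TZVP//B3LYP-D3(BJ)/def2-SVP in the gas phase lies 15.4 kcal/mol over the calculated value.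

Let us look at the top of that climb, a true saddle point with a single imaginary frequency of 539i cm-1. Of the stretching of the two breaking bonds in the imaginary mode, C3-N4 makes up 52%. Of the stretching of the two breaking bonds in the imaginary mode, C6-N1 makes up 48%.

Now the two ring bonds that break, and we write down their starting values, C3-N4 measuring 1.50 Å at the reactant end of the path and C6-N1 measuring 1.50 Å. We move along the path to C3-N4 measuring 1.90 Å at the transition state. The forecast of 2.14 Å for C3-N4 is 0.24 Å longer than the calculated value. Its partner on the far side of the ring comes in with C6-N1 measuring 1.79 Å. The forecast of 2.20 Å for C6-N1 is 0.41 Å longer than the calculated value. C3-N4 at the transition state, 1.90 Å, is longer than C6-N1, 1.79 Å. The blind forecast that C6-N1 would be the longer bond does not hold.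

Distances are one way of looking at this saddle point, and the electrons are another. By bond order is meant the Wiberg bond order in the IAO basis, by charge the IAO charge, at B3LYP-D3(BJ)/def2-SVP. The two breaking bonds show C3-N4 with a bond order of 0.54 at the transition state and C6-N1 with a bond order of 0.61. Around the rest of the ring we find C3-C5 with a bond order of 1.31, C2-C6 with a bond order of 1.25 and N1-N4 with a bond order of 2.36. The remaining bond on our list, between the two substituted carbons, shows C5-C2 with a bond order of 1.46.

How far along the path does that put the saddle point? For the pair of breaking bonds the calculation reports a synchronicity of 0.92 at the transition state. C3-N4 has made 43% of its change in bond order at the transition state, and C6-N1 has made 37% of its change in bond order. The two breaking bonds have made 40% of their change in bond order on average. The blind forecast that the transition state would be early does not hold: the saddle point is central.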